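`Clc1ccccc1[N:5]=[N+:3]=[N-:8].C[C:1]1=[CH:7]C1`

The bonds to be made are N5-C1 and N8-C7 in `Clc1ccccc1[N:5]=[N+:3]=[N-:8].C[C:1]1=[CH:7]C1>>C[C@:1]12C[C@H:7]1[N:8]=[N:3][N:5]2c1ccccc1Cl`. The step drawn here, read from left to right, is a 1,3-dipolar cycloaddition of an azide to an alkene. The left side holds two molecules. One is an aryl azide: a benzene ring with a chlorine ortho to the chain of three nitrogens. N5 is the nitrogen on the ring, N3 the central nitrogen with a formal positive charge, and N8 the terminal nitrogen with a formal negative charge. The other molecule is a cyclopropene, a three-membered carbon ring whose double bond is C1-C7. A methyl group sits on C1 and a hydrogen on C7. The right side holds one neutral bicyclic molecule, with formal charges on none of its atoms. Its five-membered ring consists of C1, C7, N8, N3 and N5, and it shares the C1-C7 bond with the three-membered ring. As drawn, the nitrogen bearing the aryl group bonds to the carbon bearing the methyl group, and the terminal nitrogen bonds to the carbon bearing the hydrogen. No connection between two atoms is gone on the product side. C1-C7 drops to a single bond, and N5-N3 drops to a single bond. The product is drawn with a specified configuration at C1 and at C7, which are both stereocentres there. The two reaction energies told here are taken between the separate, relaxed molecules of the two sides, as the product side's energy less the reactant side's; everything here is at B3LYP-D3(BJ)/def2-SVP in the gas phase, the geometries and harmonic frequencies too; throughout this class two molecules become one. In electronic energy the reaction energy is -53.3 kcal/mol, with zero-point energy -48.7 kcal/mol: this step's correction comes to +4.6 kcal/mol. Zero-point energy is what vibrations hold even at absolute zero; where two molecules join, part of their translation and rotation turns into new vibrations, which add to the product side's zero-point energy. Over all 22,029 computed steps in which two molecules become one, whatever their class, none larger than 28 non-hydrogen atoms, the corrections have their median at +4.5 kcal/mol; +3.4 kcal/mol to +5.6 kcal/mol holds four in five; without a class to go by, the estimate is the electronic reaction energy plus 4.5 kcal/mol, give or take 1.1 kcal/mol. That margin comes from the classes counted, most of them cycloadditions, and holds less often outside them. Narrowed to this class (636 counted steps) the median correction is +4.0 kcal/mol and four in five fall between +3.6 kcal/mol and +4.5 kcal/mol; the step told here stands over that range. With the class known, add 4.0 kcal/mol to a further step's electronic reaction energy to get the one with zero-point energy, with a margin of 0.5 kcal/mol (how far that range reaches from its median); the margins told here describe the correction's spread, not the reaction energy's accuracy. This step by the coarser rule: -48.8 kcal/mol, against -48.7 kcal/mol from the calculation, a gap of 0.1 kcal/mol, inside that rule's margin of 1.1 kcal/mol. With the class known, -53.3 kcal/mol plus 4.0 kcal/mol comes to -49.3 kcal/mol, which leaves 0.6 kcal/mol to the computed -48.7 kcal/mol, outside the class's margin of 0.5 kcal/mol; here the coarser rule comes nearer.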